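`C[C:4]1(C)[S:7][CH:2]=[CH:9][CH:5]=[C:8]1c1cccc(C#N)c1>>C[C:4](C)=[C:8](c1cccc(C#N)c1)/[CH:5]=[CH:9]\[CH:2]=[S:7]`

`C[C:4]1(C)[CH:8]=[CH:5][CH:9]=[CH:2][S:7]1>>C[C:4](C)=[CH:8]/[CH:5]=[CH:9]\[CH:2]=[S:7]`

The pair shown is made of two reactions of a single class: from left to right as drawn, a six-electron ring opening of a 2H-thiopyran, in which the bond from sulfur to the saturated ring carbon breaks, to an open-chain thiocarbonyl compound with a cis middle double bond each time.

Same in both members: the atom labels and the ring they trace, S7, C2, C9, C5, C8, C4 and back to S7, with the pair of methyl groups on C4. Note for later: C4 is the saturated ring carbon. Left-hand side of each: the closed ring, S7 bonded to both C2 and C4, with drawn double bonds at C9-C2 and C8-C5. Right-hand side of each: an open chain running from the methyl-bearing C4 through C8, C5, C9 and C2 to S7, which now sits at the end as the thiocarbonyl sulfur.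

Bond changes, once for both members. S7-C4 breaks. S7-C2 rises to a double bond, C4-C8 rises to a double bond and C5-C9 rises to a double bond. C8-C5 drops to a single bond and C9-C2 drops to a single bond. No new bond joins atoms that were unbonded on the left-hand side.

The one changed group stands on C8. In the 3-cyanophenyl member, C8 carries an aryl ring with the cyano group at its meta position; in the hydrogen member, C8 carries a hydrogen atom. C8 holds a bond to C4 and a bond to C5, and both of these change, so on each side the group sits right on a changing atom. On the left-hand side, that atom is also the ring neighbour of C4, the carbon that parts from S7.

The level B3LYP-D3(BJ)/def2-SVP and the gas phase are common to the four reaction energies; neither kind of energy has structures of its own: structures and harmonic frequencies are those of B3LYP-D3(BJ)/def2-SVP; which member has the lower, that is the more negative, reaction energy is said only for differences above 1.0 kcal/mol; right-hand side less left-hand side, taken between the reactant and the product, each at its lowest located minimum: that is either member's reaction energy; the conditions behind a free energy are an ideal gas at 1 atm for each molecule, and 298.15 K. The 3-cyanophenyl member's reaction energy in electronic energy amounts to 15.9 kcal/mol, the hydrogen member's to 10.9 kcal/mol; the hydrogen member's reaction energy is the lower of the two, by 5.0 kcal/mol. In free energy the reaction energy of the 3-cyanophenyl member is 13.1 kcal/mol and that of the hydrogen member 7.8 kcal/mol: the hydrogen member is lower in reaction energy by 5.3 kcal/mol. The hydrogen member's reaction energy less the 3-cyanophenyl member's equals the energy of an exchange on paper, in which the hydrogen member's reaction runs forwards and the 3-cyanophenyl member's backwards. The step from electronic energy to free energy changes the reaction energy of the 3-cyanophenyl member by -2.8 kcal/mol and that of the hydrogen member by -3.1 kcal/mol; the difference between the two changes by 0.3 kcal/mol, from -5.0 kcal/mol to -5.3 kcal/mol. In this class, where 222 pairs of 205 reactions are counted, one reaction energy shifts by 2.8 kcal/mol and a pair's difference by 0.3 kcal/mol (median sizes); in eight pairs out of ten the difference changes by 0.6 kcal/mol at most; for the 181 pairs that can be ranked in electronic energy, the ranking in free energy is the same in 171, reversed in none and too close to call in 10; that count includes this pair. If a further pair from the class is to be judged, no correction is applied: the difference in electronic energy is taken over in free energy, and eight times out of ten that misses by 0.6 kcal/mol or less; in 171 of the 181 ranked pairs the lower member stays the same; one reaction energy alone shifts by 2.8 kcal/mol in the median, at least double the 0.3 kcal/mol of a difference; the accuracy of the harmonic treatment is not what these counts test. Held against that rule, this pair's difference changes by 0.3 kcal/mol, within the rule's 0.6 kcal/mol; the hydrogen member stays the lower member, in electronic energy and in free energy.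

How often such an estimate holds was counted on some computed cases of the class; for further cases it may hold less often.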